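`C[c:6]1[n:7][n:9][n:1](Cc2ccccc2)[n:8]1`

C6 carries a methyl group and N1 carries a benzyl group, bound to N1 through its methylene carbon, and the phenyl ring is attached to that methylene carbon. The reactant is a tetrazole: a five-membered ring of four nitrogen atoms and one carbon atom. Its labelled structure is `C[c:6]1[n:7][n:9][n:1](Cc2ccccc2)[n:8]1`. Going round the ring from the carbon, the atoms run C6, N7, N9, N1, N8 and back to C6. C6 has N7 and N8 as its ring neighbours, and N1 has N9 and N8. The atoms N7, N9 and N8 carry no substituent. The whole reaction, as drawn, is `C[c:6]1[n:7][n:9][n:1](Cc2ccccc2)[n:8]1>>C[C:6]#[N+:8][N-:1]Cc1ccccc1.[N:7]#[N:9]`. In this step C6-N7 breaks and N1-N9 breaks, and the ring opens at both places. The neighbouring pair N7 and N9 leaves the ring as dinitrogen, `N#N`, drawn with a triple bond between these two atoms and with no group on either of them. The three remaining ring atoms make up an open chain in the order C6, N8, N1. This chain is the core of the second product, the nitrile imine `C[C:6]#[N+:8][N-:1]Cc1ccccc1`. It is drawn with a triple bond between C6 and N8, a formal positive charge on N8 and a formal negative charge on N1. N8 stays bound to both C6 and N1 and is the middle atom of the chain. The methyl group stays on C6, at one end of the chain. The benzyl group stays on N1, at the other end, still attached through the same methylene carbon. Neither substituent has a bond on the list of those that break, and all atoms of the reactant are found in the two products.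

A card of this reaction's class is counted over 39 reactions that we have computed ourselves, each with a path that joins its two ends; each is, as drawn, a loss of dinitrogen from a 2,5-disubstituted tetrazole to a nitrile imine; all of them have an acceptor group, an alkyl group or a substituted alkyl group as their varied group. A barrier counts from the minimum at the reactant end of the path; all energies are electronic, at ωB97M-V/def2-TZVP//B3LYP-D3(BJ)/def2-SVP in the gas phase. On the card the middle eight tenths of the barriers run from 45.7 kcal/mol to 52.9 kcal/mol, around a median of 51.5 kcal/mol. With each member left out in turn, the median of the others misses its barrier by 2.3 kcal/mol on the mean and comes within two kcal/mol for 79% of them. For this reaction the estimate, the median of the other members, is 51.5 kcal/mol. The calculation gives a barrier of 49.9 kcal/mol. Among the card's barriers this one lies inside the span that holds eight of ten. The estimate came out 1.6 kcal/mol too high, a miss smaller than the card's mean error of 2.3 kcal/mol. At the saddle point, C6-N7: between 1.78 Å and 1.83 Å in eight of ten of the card's reactions, 1.81 Å by the card's estimate, 1.83 Å in the calculation; N1-N9: between 2.13 Å and 2.26 Å in eight of ten of the card's reactions, 2.16 Å by the card's estimate, 2.12 Å in the calculation. The saddle point is late, judged by how far the bond changes have come.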